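`C[C:3](Cl)=[C:6]=O.CC(C)[CH:8]=[C:1]=O`

Notes on a ketene pairing, structures before numbers. C3 carries a methyl group and a chlorine and is double-bonded to C6, and C6 is double-bonded to its oxygen. In the other ketene, C8 carries an isopropyl group and one hydrogen and is double-bonded to C1, and C1 is double-bonded to its oxygen. Each ketene has a substituted end and a carbonyl end with no substituent of its own. The two differ only in what sits on the substituted end: methyl and chlorine on one, isopropyl and hydrogen on the other. The step as drawn: `C[C:3](Cl)=[C:6]=O.CC(C)[CH:8]=[C:1]=O>>CC(C)[C@@H:8]1[C:6](=O)[C@@:3](C)(Cl)[C:1]1=O`.

Which atoms end up joined? C3 binds C1, and C6 binds C8. Each new bond links the substituted end of one ketene to the carbonyl end of the other. Going round the ring in the product gives C8, C6, C3, C1 and back to C8: four carbons, a four-membered ring. The carbonyl carbons C6 and C1 stand across the ring from each other, and so do C3 and C8. Each oxygen stays double-bonded to its own carbon in the product.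

What happens to the old double bonds? Two bonds form, C3-C1 and C6-C8, and nothing breaks as drawn. C3-C6 drops to a single bond, and C8-C1 drops to a single bond. Every atom of both ketenes is in the product, and nothing leaves. The chlorine stays on C3, and the hydrogen stays on C8. In the product, C3 is bonded to the methyl carbon, the chlorine, C6 and C1, and C8 is bonded to the isopropyl group, the hydrogen, C6 and C1. Both are drawn as stereocentres.

No structure was relaxed in a solvent: each number there rests on single points at the gas-phase geometries and is set against the gas phase; energies are electronic, at B3LYP-D3(BJ)/def2-SVP, the barrier counted from the complex of the two partners; 0.5 kcal/mol or less counts as about the same. For the pairing of these two ketenes, the calculation gives a barrier of 20.6 kcal/mol in the gas phase. For acetonitrile, the conductor-like model lowers the barrier by 4.3 kcal/mol; SMD lowers it by 4.5 kcal/mol. For toluene, the conductor-like model lowers the barrier by 2.3 kcal/mol; SMD lowers it by 2.1 kcal/mol. In the conductor-like model the barrier comes out 2.0 kcal/mol lower in acetonitrile than in toluene. Charges are IAO charges. The labelled atoms are the four ring carbons C3, C6, C8 and C1 as drawn: C3-C1 and C6-C8 form at them, and C3-C6 and C8-C1 each drop to a single bond. The labelled atoms bear 0.17 e less charge, whatever its sign, at the transition state than at the reactant end of the path. Take 100 steps computed alike whose labelled atoms bear over 0.10 e less charge, signs aside, at the transition state: acetonitrile in the conductor-like model lowers the barrier in 31 of them, leaves it about the same in 36 and raises it in 33; this step is among the 31 with the lower barrier; in SMD acetonitrile lowers this step's barrier.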